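Student: What has to happen to the bonds in `C[C:9](=[O:6])[SiH2:1]c1ccncc1>>C[C:9][O:6][SiH2:1]c1ccncc1`?

Tutor: Si1-O6 forms and Si1-C9 breaks. The step drawn here, read from left to right, is a 1,2-shift of silicon from carbon to oxygen in an acylsilane. Start on the left of the arrow. C9 is the carbonyl carbon: it has a double bond to O6, a single bond to a methyl group and a single bond to Si1. O6 has C9 as its one partner. Si1 carries two hydrogens, and its remaining bond goes to a six-membered ring with one nitrogen, at the ring carbon opposite that nitrogen. Now look to the right of the arrow. O6 stands between C9 and Si1 with two single bonds, and C9-O6 drops to a single bond. C9 has just two bonds as drawn, one to the methyl group and one to O6, and it bears no hydrogen. Both bonds that are made or broken end at Si1, and their other ends, C9 and O6, are bonded to each other on both sides of the arrow. Neither molecule carries a formal charge. A barrier is counted from the reactant at its lowest located minimum; every structure stays as optimised in the gas phase; a solvent model changes the energy alone; barriers are told in electronic energy, at B3LYP-D3(BJ)/def2-SVP. This step's barrier is 34.9 kcal/mol in the gas phase and 36.1 kcal/mol in a conductor-like polarizable continuum model of acetonitrile: the change of medium shifts the barrier by +1.2 kcal/mol. Across the 105 steps counted in this class, the barrier shifts by a median of +1.0 kcal/mol, in eight of ten steps by +0.2 kcal/mol to +1.7 kcal/mol; this step is one of the counted; it lies within that span. With a further step of the class in view, the barrier in the gas phase plus 1.0 kcal/mol serves as the estimate of the one in the conductor-like model of acetonitrile, plus or minus 0.8 kcal/mol, the span's greatest distance from the median; what the margin covers is the shift's spread among the counted steps, not a model's error; at 0.8 kcal/mol the margin is over half of the median's 1.0 kcal/mol: the rule says which way the barrier shifts rather than how far. Carried out on this step, the rule gives 34.9 kcal/mol plus 1.0 kcal/mol, that is 35.9 kcal/mol, while the conductor-like model of acetonitrile gives 36.1 kcal/mol, a distance of 0.2 kcal/mol, inside the margin; had nothing been added, 1.2 kcal/mol would lie between the two. On the same geometries the more reliable ωB97M-V/def2-TZVP gives this step a gas-phase barrier of 27.1 kcal/mol.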